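What barrier does the step `COC(=O)[C:3](S(C)(=O)=O)=[N+:8]=[N-:9].c1cc([C:6]#[CH:4])ccn1>>COC(=O)[C@@:3]1(S(C)(=O)=O)[N:8]=[N:9][CH:4]=[C:6]1c1ccncc1` have, and what does its transition state look like?

As drawn, from left to right, this step is a 1,3-dipolar cycloaddition of a diazo compound to an alkyne. Partner A is `COC(=O)[C:3](=[N+:8]=[N-:9])S(C)(=O)=O`, which bears C3, N8 and N9, and partner B is `[CH:4]#[C:6]c1ccncc1`, which bears C4 and C6.

The forecaster could see these structures, the bonds that change, the level, the medium and the question; it could see no number of the calculation. In the drawing, C3 carries the ester group and the methylsulfonyl group and is the carbon end of the diazo unit, which runs through N8 to N9. On the alkyne, C6 carries the pyridine ring, and C4 is the terminal carbon with its hydrogen. Two bonds form, C3-C6 and N9-C4, so a five-membered ring closes that holds C3, N8, N9, C4 and C6. In the product, C3 has the ester group, the methylsulfonyl group, N8 and C6 as its four neighbours, N8 and N9 are joined by a double bond, and C4 and C6 are joined by a double bond.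

The forecaster reasoned that the two groups on C3 would drain electron density from the dipole and make N9 its most electrophilic site. It reasoned that C4 would be the nucleophilic end of the alkyne and would donate into an empty orbital of the dipole on N9. The forecaster expected N9-C4 to be the shorter of the two contacts at the transition state. It expected the two groups on C3 and the aryl ring on C6 to push the C3-C6 contact out to a longer distance. The forecaster pictured both forming bonds as long but substantially engaged, and it concluded that the saddle point would sit in the central region of the path. The forecaster reasoned that the diazo compound would be deactivated as a dipole and that the alkyne would be only modestly activated. It expected both points to raise the barrier, and it thought that organising the two partners would add an entropic cost to the free energy.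

Now the calculation, point by point. The path runs in one stage. The optimised saddle point has a C3-C6 distance of 2.33 Å at the transition state. The forecast of 2.45 Å for C3-C6 came out 0.12 Å too long, which counts as a hit. On the nitrogen side, the same structure has an N9-C4 distance of 2.06 Å. The forecast of 2.15 Å for N9-C4 came out 0.09 Å too long, which counts as a hit. In the closed ring, the same two pairs of atoms stand at a C3-C6 distance of 1.50 Å at the product end of the path and an N9-C4 distance of 1.41 Å.

How far have the bonds come at the saddle point? By bond order is meant the Wiberg bond order in the IAO basis, by charge the IAO charge, at B3LYP-D3(BJ)/def2-SVP. The two forming bonds show a C3-C6 bond order of 0.27 at the transition state and an N9-C4 bond order of 0.39. Within the partners, the saddle point has a C3-N8 bond order of 1.22, a C6-C4 bond order of 2.44 and an N8-N9 bond order of 2.26. Over the whole path, C3-C6 stands at 26% of its change in bond order, and N9-C4 stands at 34% of its change in bond order. The two forming bonds have made 30% of their change in bond order on average, with a synchronicity of 0.88 at the transition state. The blind forecast that the transition state would be central does not hold: the saddle point is early.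

That leaves the energies. Energies are given in free energy (harmonic, 1 M) at PBE0-D3(BJ)/def2-TZVP//B3LYP-D3(BJ)/def2-SVP in the gas phase, unless something else is named, and a barrier is counted from the complex of the two partners. The saddle point can be split into its two distorted partners, and the 25.1 kcal/mol of electronic energy to distort partner A, the 11.7 kcal/mol of electronic energy to distort partner B and the electronic interaction energy of -23.6 kcal/mol between them add up to the barrier of 13.2 kcal/mol in electronic energy above the separated molecules at B3LYP-D3(BJ)/def2-SVP in the gas phase. The step as a whole comes to a -36.4 kcal/mol reaction energy in free energy (harmonic, 1 M) between the minima at the two ends of the path at PBE0-D3(BJ)/def2-TZVP//B3LYP-D3(BJ)/def2-SVP in the gas phase. For the climb itself, the calculation arrives at a barrier of 26.6 kcal/mol in free energy (harmonic, 1 M) above the complex of the two partners at PBE0-D3(BJ)/def2-TZVP//B3LYP-D3(BJ)/def2-SVP in the gas phase. The blind forecast of 27.0 kcal/mol for the barrier in free energy (harmonic, 1 M) above the complex of the two partners at PBE0-D3(BJ)/def2-TZVP//B3LYP-D3(BJ)/def2-SVP in the gas phase came out 0.4 kcal/mol too high, which counts as a hit.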